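We put the step on the board: `O=Cc1cc[c:4](-[c:6]2[n:1][o:8][c:7](=O)[o:9]2)cn1>>O=Cc1cc[c:4]([N:1]=[C:6]=[O:9])cn1.O=[C:7]=[O:8]`. The forecaster reasoned that N1-O8 would be the weakest link of the ring. Let us read the drawing slowly, one atom at a time. The ring holds five atoms, C6, N1, O8, C7 and O9, and C7 carries a carbonyl oxygen outside the ring. C4 belongs to the pyridine ring, which also bears a formyl group, and C4 is joined to C6. On the right the same C4 is joined to N1, and C7 has left with O8 as carbon dioxide. So C4-N1 forms, and C4-C6, N1-O8 and C7-O9 break. The step drawn here, read from left to right, is a loss of carbon dioxide from a dioxazolone to an isocyanate (the Lossen type).

The forecaster pictured all four bond changes coupled in one event. It reasoned that the nitrogen would be left short of electrons as carbon dioxide departs. It argued that the shift of the pyridine ring from C6 to N1 would rescue that nitrogen, and that this shift would keep the barrier down. The forecaster judged the pyridine ring a reluctant migrating group because the formyl group and the ring nitrogen should pull density away. That reluctance should push the barrier up a little and should make the shift lag behind the fragmentation. The forecaster concluded that C7-O9 should be well advanced at the transition state, and that C4-C6 should be only moderately stretched. The transition state would sit in the middle of the path, with N1-O8 largely broken and the migration still partial.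

Now we turn to the calculation and begin at the saddle point, which has a single imaginary frequency of 373i cm-1. Before any height, we fix the convention: energies are given in electronic energy at M06-2X/def2-TZVP//B3LYP-D3(BJ)/def2-SVP in the gas phase, unless something else is named, and a barrier is counted from the reactant at its lowest located minimum. The climb to the saddle point comes out as a 49.5 kcal/mol barrier in electronic energy above the reactant at its lowest located minimum at M06-2X/def2-TZVP//B3LYP-D3(BJ)/def2-SVP in the gas phase. The blind forecast of 33.0 kcal/mol for the barrier in electronic energy above the reactant at its lowest located minimum at M06-2X/def2-TZVP//B3LYP-D3(BJ)/def2-SVP in the gas phase lies 16.5 kcal/mol under the calculated value. Across the whole step we have a reaction energy in electronic energy between the separate, relaxed molecules of the two sides at M06-2X/def2-TZVP//B3LYP-D3(BJ)/def2-SVP in the gas phase that comes to -41.7 kcal/mol.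

We leave the heights there and go back to the drawing, starting with the bond that ties the pyridine ring to the old ring. The optimised structures have C4-C6 measuring 1.46 Å at the reactant end of the path and C4-C6 measuring 1.53 Å at the transition state. The forecast of 1.75 Å for C4-C6 is 0.22 Å longer than the calculated value. Next comes the carbon-oxygen bond that opens the ring on the other side. Here the path has C7-O9 measuring 1.39 Å at the reactant end of the path and C7-O9 measuring 2.23 Å at the transition state. The forecast of 1.90 Å for C7-O9 is 0.33 Å shorter than the calculated value. Two distances remain, and both concern the nitrogen. For the bond that must break we have N1-O8 measuring 1.40 Å at the reactant end of the path and N1-O8 measuring 1.91 Å at the transition state. For the bond that must form we have C4-N1 measuring 2.17 Å and C4-N1 measuring 1.38 Å at the product end of the path.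

Distances alone leave open how far each bond has come, and we need a second measure. Here by bond order is meant the Wiberg bond order in the IAO basis, by charge the IAO charge, at B3LYP-D3(BJ)/def2-SVP. The bond order of N1-O8 at the transition state, 0.36, is larger than that of C7-O9, 0.15. The bond order of N1-O8 at the transition state, 0.36, is smaller than that of C4-C6, 0.85. On the drawing C6-O9 and O8-C7 each rise to a double bond. At the saddle point we find a C6-O9 bond order of 1.53 at the transition state and an O8-C7 bond order of 1.69.

Charges are the next thing to put on the board, and we stay with the ring oxygens for a moment. The path opens with a charge of -0.30 e on O9 at the reactant end of the path and reaches a charge of -0.47 e on O9 at the transition state. The other oxygen has a charge of -0.20 e on O8 at the reactant end of the path and a charge of -0.28 e on O8 at the transition state.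

What moves in the imaginary mode? Of the stretching of the four forming and breaking bonds in the imaginary mode, N1-O8 makes up 45%, and of the stretching of the four forming and breaking bonds in the imaginary mode, C7-O9 makes up 35%. For the remaining two, of the stretching of the four forming and breaking bonds in the imaginary mode, C4-N1 makes up 20%, and of the stretching of the four forming and breaking bonds in the imaginary mode, C4-C6 makes up 1%.

As for the sequence along the path, along the path N1-O8 changes before C4-C6, and along the path C4-C6 and C4-N1 change together. The path has a single stage. How far has each bond come at the saddle point? C4-N1 has made 13% of its change in bond order at the transition state, and C4-C6 has made 20% of its change in bond order. N1-O8 has made 64% of its change in bond order, and C7-O9 has made 85% of its change in bond order. The four forming and breaking bonds have made 46% of their change in bond order on average. The blind forecast that the transition state would be central holds: the saddle point is central.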